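The ring of six atoms in which the bonds change belongs to the step `Cl[C:9]1=[CH:4]C[CH:5]=[CH:3]1.N#Cc1cccc([CH:6]=[O:8])c1>>N#Cc1cccc([C@H:6]2[C@@H:4]3C[C@@H:5]([CH:3]=[C:9]3Cl)[O:8]2)c1`: it runs from C4 through C9, C3, C5, O8 and C6 and back to C4. The saddle point discussed here is endo. As drawn, from left to right, this step is a hetero-Diels-Alder reaction of a diene with a heterodienophile.

C4, C9, C3 and C5 all belong to the five-membered ring of `Cl[C:9]1=[CH:4]C[CH:5]=[CH:3]1`, with the chlorine on C9, and C6 and O8 are the carbonyl carbon and oxygen of the aldehyde `N#Cc1cccc([CH:6]=[O:8])c1`. Two bonds form, C4-C6 and C5-O8. C9-C3 rises to a double bond, while C4-C9, C3-C5 and C6-O8 each drop to a single bond. The product `N#Cc1cccc([C@@H:6]2[O:8][C@@H:5]3[CH:3]=[C:9](Cl)[C@H:4]2C3)c1` keeps the chlorine on C9 and has the benzene ring with its cyano group on C6.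

How high is this saddle point above the starting molecules? And how does that height depend on the kind of energy, on the functional and basis set, and on the surroundings?

For what comes next, unless the sentence names something else, read every energy as electronic energy at ωB97M-V/def2-TZVP on geometries from B3LYP-D3(BJ)/def2-SVP in the gas phase and every barrier as measured from the separated molecules. The calculation finds a barrier that comes to 16.9 kcal/mol in electronic energy above the separated molecules at ωB97M-V/def2-TZVP//B3LYP-D3(BJ)/def2-SVP in the gas phase. This is one number for one saddle point, and others stand beside it.

With the vibrations counted at their zero point, the step has a barrier that comes to 18.8 kcal/mol in electronic energy with zero-point energy above the separated molecules at ωB97M-V/def2-TZVP//B3LYP-D3(BJ)/def2-SVP in the gas phase. The enthalpy of activation is the difference in enthalpy between the saddle point and the separated molecules, which comprises the electronic energy, the zero-point and thermal terms and the pressure-volume term. For this step the computed value is a barrier that comes to 18.1 kcal/mol in enthalpy above the separated molecules at ωB97M-V/def2-TZVP//B3LYP-D3(BJ)/def2-SVP in the gas phase.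

Passing to free energy, the same structures yield a barrier that comes to 32.4 kcal/mol in free energy (harmonic, 1 atm) above the separated molecules at ωB97M-V/def2-TZVP//B3LYP-D3(BJ)/def2-SVP in the gas phase. A different treatment of the low modes gives a barrier that comes to 33.3 kcal/mol in free energy (low modes after Grimme, 1 atm) above the separated molecules at ωB97M-V/def2-TZVP//B3LYP-D3(BJ)/def2-SVP in the gas phase. The standard state is the remaining choice: the harmonic treatment then gives a barrier that comes to 30.5 kcal/mol in free energy (harmonic, 1 M) above the separated molecules at ωB97M-V/def2-TZVP//B3LYP-D3(BJ)/def2-SVP in the gas phase, and the low-mode treatment gives a barrier that comes to 31.4 kcal/mol in free energy (low modes after Grimme, 1 M) above the separated molecules at ωB97M-V/def2-TZVP//B3LYP-D3(BJ)/def2-SVP in the gas phase.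

The structures can also stay fixed while the method of the energy changes: with the saddle point and the minima on both sides kept as optimised at B3LYP-D3(BJ)/def2-SVP, the barrier in electronic energy above the separated molecules in the gas phase comes to 13.1 kcal/mol at B3LYP-D3(BJ)/def2-SVP, 23.7 kcal/mol at B3LYP/6-31G(d), 17.8 kcal/mol at M06-2X/def2-TZVP, 19.9 kcal/mol at ωB97X-D/def2-TZVP and 16.9 kcal/mol at ωB97M-V/def2-TZVP. How far does each of the others stand from the level that produced the geometries? Taking them in turn, set against B3LYP-D3(BJ)/def2-SVP, B3LYP/6-31G(d)//B3LYP-D3(BJ)/def2-SVP raises the barrier, counted from the separated molecules, by 10.6 kcal/mol; both barriers are in electronic energy in the gas phase. Next in the comparison, set against B3LYP-D3(BJ)/def2-SVP, M06-2X/def2-TZVP//B3LYP-D3(BJ)/def2-SVP raises the barrier, counted from the separated molecules, by 4.7 kcal/mol; both barriers are in electronic energy in the gas phase. For the third, set against B3LYP-D3(BJ)/def2-SVP, ωB97X-D/def2-TZVP//B3LYP-D3(BJ)/def2-SVP raises the barrier, counted from the separated molecules, by 6.8 kcal/mol; both barriers are in electronic energy in the gas phase.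

What does a continuum around the molecules change? Going from the gas phase to a conductor-like polarizable continuum model of toluene at B3LYP-D3(BJ)/def2-SVP, in electronic energy, moves the barrier, counted from the separated molecules, by 0.5 kcal/mol: the two values count as about the same, while going from the gas phase to the SMD (solvation model based on density) continuum model of toluene at B3LYP-D3(BJ)/def2-SVP, in electronic energy, raises the barrier, counted from the separated molecules, by 1.8 kcal/mol. For the other solvent, going from the gas phase to a conductor-like polarizable continuum model of acetonitrile at B3LYP-D3(BJ)/def2-SVP, in electronic energy, moves the barrier, counted from the separated molecules, by 0.9 kcal/mol: the two values count as about the same, while going from the gas phase to the SMD (solvation model based on density) continuum model of acetonitrile at B3LYP-D3(BJ)/def2-SVP, in electronic energy, raises the barrier, counted from the separated molecules, by 1.7 kcal/mol.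

Where does the step lead?

The step shows a reaction energy that comes to 0.5 kcal/mol in electronic energy between the minima at the two ends of the path at B3LYP-D3(BJ)/def2-SVP in the gas phase.

The path has a reaction energy that comes to -5.0 kcal/mol in electronic energy between the minima at the two ends of the path at ωB97M-V/def2-TZVP//B3LYP-D3(BJ)/def2-SVP in the gas phase.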